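Let us stand at the board and look at what sits around the reacting atoms in `C/[N+:5]([CH2-:1])=[CH:6]/[C:9](C)=O.C=CC[CH:7]=[CH2:2]>>C=CC[C@@H:7]1[CH2:1][N:5](C)[C@@H:6]([C:9](C)=O)[CH2:2]1`. N5 carries a methyl group, the positive charge as drawn, and links C1, a methylene end with the negative charge, to C6. C6 bears one hydrogen and the acetyl group through C9. On the other molecule, C2 is a terminal methylene end and C7 bears the allyl group, whose own double bond stays as drawn on both sides. Two new bonds form, C1-C7 and C6-C2. The product as drawn holds a five-membered ring with one nitrogen in it. As drawn, from left to right, this step is a 1,3-dipolar cycloaddition of an azomethine ylide to an alkene.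

From these structures the forecaster reasoned that the acetyl group would lower the frontier orbital energies of the ylide. It reasoned that the ylide would be less nucleophilic as a result. The forecaster judged that the alkene would offer no electron-poor partner. The forecaster pictured the filled ylide orbital meeting the empty alkene orbital across a gap that would not be small. The forecaster expected some cost in joining C1 to the substituted alkene carbon C7. The forecaster reasoned that two pi bonds becoming two sigma bonds would make the step strongly downhill. It expected the lost conjugation of the ylide with the acetyl group to trim that release somewhat.

One convention before we write anything down: unless the sentence names something else, read every energy as electronic energy at ωB97M-V/def2-TZVP on geometries from B3LYP-D3(BJ)/def2-SVP in the gas phase and every barrier as measured from the separated molecules. The saddle point we are looking at is endo, with the acetyl carbonyl group s-cis to the reacting N5-C6 double bond. The calculation arrives at a barrier of 7.0 kcal/mol in electronic energy above the separated molecules at ωB97M-V/def2-TZVP//B3LYP-D3(BJ)/def2-SVP in the gas phase. Concerning that barrier, the blind forecast of 16.0 kcal/mol for the barrier in electronic energy above the separated molecules at ωB97M-V/def2-TZVP//B3LYP-D3(BJ)/def2-SVP in the gas phase was 9.0 kcal/mol too high.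

From where do we count, though? We can also start from the minimum at the reactant end, where the two partners sit as a complex. From that complex the climb comes out as a barrier of 10.8 kcal/mol in electronic energy above the complex of the two partners at ωB97M-V/def2-TZVP//B3LYP-D3(BJ)/def2-SVP in the gas phase. Now we go to the geometry's own level and ask how far apart the two zeros lie. Counted from the complex of the two partners the barrier in electronic energy at B3LYP-D3(BJ)/def2-SVP in the gas phase is 5.1 kcal/mol higher than counted from the separated molecules. One caution: in a basis of this size each partner borrows the other's basis functions once the two are close, which lowers the complex and the transition state by a few kcal/mol against the separated molecules (basis-set superposition).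

We leave the zeros there and turn to the energy method. Keeping the structures of the saddle point and of the minima on both sides as B3LYP-D3(BJ)/def2-SVP gave them, the barrier in electronic energy above the separated molecules in the gas phase is 2.9 kcal/mol at B3LYP-D3(BJ)/def2-SVP, 4.4 kcal/mol at PBE0-D3(BJ)/def2-TZVP, 7.9 kcal/mol at ωB97X-D/def2-TZVP and 7.0 kcal/mol at ωB97M-V/def2-TZVP. Two of those entries we can also read as shifts. Going from B3LYP-D3(BJ)/def2-SVP to PBE0-D3(BJ)/def2-TZVP//B3LYP-D3(BJ)/def2-SVP, in electronic energy in the gas phase, raises the barrier, counted from the separated molecules, by 1.5 kcal/mol, and going from B3LYP-D3(BJ)/def2-SVP to ωB97X-D/def2-TZVP//B3LYP-D3(BJ)/def2-SVP, in electronic energy in the gas phase, raises the barrier, counted from the separated molecules, by 5.0 kcal/mol.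

Last we put a continuum around the molecules. Going from the gas phase to a conductor-like polarizable continuum model of toluene at B3LYP-D3(BJ)/def2-SVP, in electronic energy, raises the barrier, counted from the separated molecules, by 1.1 kcal/mol, and going from the gas phase to the SMD (solvation model based on density) continuum model of toluene at B3LYP-D3(BJ)/def2-SVP, in electronic energy, raises the barrier, counted from the separated molecules, by 1.2 kcal/mol. Now for acetonitrile: going from the gas phase to a conductor-like polarizable continuum model of acetonitrile at B3LYP-D3(BJ)/def2-SVP, in electronic energy, raises the barrier, counted from the separated molecules, by 2.0 kcal/mol, and going from the gas phase to the SMD (solvation model based on density) continuum model of acetonitrile at B3LYP-D3(BJ)/def2-SVP, in electronic energy, raises the barrier, counted from the separated molecules, by 1.6 kcal/mol.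

Where does the step lead? The path ends with a reaction energy of -52.1 kcal/mol in electronic energy between the minima at the two ends of the path at ωB97M-V/def2-TZVP//B3LYP-D3(BJ)/def2-SVP in the gas phase. We also note a reaction energy of -44.8 kcal/mol in electronic energy between the minima at the two ends of the path at B3LYP-D3(BJ)/def2-SVP in the gas phase. Our closing entry is a reaction energy of -57.7 kcal/mol in electronic energy between the separate, relaxed molecules of the two sides at ωB97M-V/def2-TZVP//B3LYP-D3(BJ)/def2-SVP in the gas phase. The blind forecast of -36.0 kcal/mol for the reaction energy in electronic energy between the separate, relaxed molecules of the two sides at ωB97M-V/def2-TZVP//B3LYP-D3(BJ)/def2-SVP in the gas phase was 21.7 kcal/mol too high.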